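Drawn as `C1COC([C@H:6]([CH:9]=[CH2:7])[O:1][C:4]#[N:2])O1>>C1COC(/[CH:6]=[CH:9]/[CH2:7][N:2]=[C:4]=[O:1])O1`, the reactant carries three groups besides hydrogen at its stereocentre C6: the cyanate oxygen O1, a vinyl group made of C9 and C7, and a five-membered dioxolane ring, joined through the carbon that lies between its two ring oxygens. As drawn, from left to right, this step is a [3,3]-sigmatropic rearrangement of an allylic cyanate or thiocyanate to an isocyanate or isothiocyanate. In the reactant, O1 is singly bonded to both C6 and C4, and C4 carries a triple bond to N2. C9 is the inner vinyl carbon, bonded to C6 and bearing one hydrogen, while C7 is the terminal methylene end. At the saddle point, O1, C4, N2, C7, C9 and C6 form a ring of six atoms. The bond O1-C6 breaks, and N2-C7 forms at the methylene end. The product `[O:1]=[C:4]=[N:2][CH2:7]/[CH:9]=[CH:6]/C1OCCO1` is an isocyanate: C7 now bears the nitrogen N2, N2-C4 drops to a double bond, and C4-O1 rises to a double bond. C6-C9 rises to a double bond, drawn trans, and C9-C7 drops to a single bond. C6 now bears one hydrogen and the dioxolane ring, and is no longer a stereocentre. Counted from the reactant at its lowest located minimum: electronic energies, gas phase, geometries from B3LYP-D3(BJ)/def2-SVP throughout. The barrier of this step: 13.9 kcal/mol at B3LYP-D3(BJ)/def2-SVP; 18.0 kcal/mol at ωB97M-V/def2-TZVP; the move, +4.1 kcal/mol. For that change the class's median is +5.1 kcal/mol over 171 steps computed alike; eight of ten lie between +4.1 kcal/mol and +8.1 kcal/mol; this step lies at the lower edge of that span. A next step of this class computed alike: its barrier at B3LYP-D3(BJ)/def2-SVP plus the class's median, give or take 3.0 kcal/mol, is what to expect at ωB97M-V/def2-TZVP: it held in eight of ten or more of these steps. With nothing added this step's barriers at B3LYP-D3(BJ)/def2-SVP and at ωB97M-V/def2-TZVP lie 4.1 kcal/mol apart; the sum with the median, 19.0 kcal/mol, is 1.0 kcal/mol off, within the allowance. The 171 steps counted include this step.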